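A: The forecaster saw the structures, the bonds that change, the level and the medium, and it saw no number of the calculation.

B: Then start with the structures.

A: The step as drawn is `CCO[C:3](=[CH2:5])[CH2:8][N+:9](C)(C)[O-:4]>>CCO[C:3]([CH2:5][O:4][N:9](C)C)=[CH2:8]`. As drawn, from left to right, this step is a [2,3]-Meisenheimer rearrangement of an allylic amine oxide. On the left, N9 carries two methyl groups, a formal positive charge and the negatively charged oxygen O4, and it is bonded to C8. C8 is joined to C3, which bears the ethoxy group and the double bond to C5. On the right, O4 is bonded to both C5 and N9, and both formal charges are gone.

B: Which bonds change?

A: C5-O4 forms and C8-N9 breaks. C3-C8 rises to a double bond, and C5-C3 drops to a single bond.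

B: How did the forecaster approach the barrier?

A: The forecaster reasoned that breaking the carbon-nitrogen bond to a positively charged nitrogen would be the costly part. It expected oxygen attack on an electron-rich terminus to give only modest compensation. The forecaster argued that the ethoxy group on C3 would enrich C5 and slightly resist the incoming oxygen. It also thought that the same group would stabilise positive charge on the allyl fragment, which is probably mistaken, since the group sits on the middle carbon and an allyl cation's charge lies at the two ends. From that balance it guessed one figure for the barrier.

B: And the geometry of the saddle point?

A: The forecaster expected the forming and the breaking bond to be comparable in length. It expected C8-N9 to be slightly the longer of the two. The forecaster pictured a central transition state.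

B: Now the calculation. How high is the climb?

A: First the convention: unless something else is named, barriers are counted from the reactant at its lowest located minimum and given in free energy (low modes after Grimme, 1 atm), in the gas phase, at ωB97M-V/def2-TZVP//B3LYP-D3(BJ)/def2-SVP. The calculation gives a barrier that comes to 27.0 kcal/mol above the reactant at its lowest located minimum, in free energy (low modes after Grimme, 1 atm) at ωB97M-V/def2-TZVP//B3LYP-D3(BJ)/def2-SVP in the gas phase. The blind forecast of 24.0 kcal/mol for the barrier in free energy (low modes after Grimme, 1 atm) above the reactant at its lowest located minimum at ωB97M-V/def2-TZVP//B3LYP-D3(BJ)/def2-SVP in the gas phase was 3.0 kcal/mol too low.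

B: What separates the two ends of the step?

A: The step comes with a -13.2 kcal/mol reaction energy between the reactant and the product, each at its lowest located minimum, in free energy (low modes after Grimme, 1 atm) at ωB97M-V/def2-TZVP//B3LYP-D3(BJ)/def2-SVP in the gas phase.

B: Take the breaking bond next.

A: The path opens with C8-N9 at 1.54 Å at the reactant end of the path, and the saddle point has C8-N9 at 2.31 Å at the transition state. The forecast of 2.12 Å for C8-N9 was 0.19 Å too short.

B: The forming bond?

A: The path ends with C5-O4 at 1.42 Å at the product end of the path, and the optimised saddle point has C5-O4 at 2.15 Å at the transition state. Regarding this distance, the forecast of 2.05 Å for C5-O4 was 0.10 Å too short, which counts as a hit.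

B: What does the bonding look like at that point?

A: The bond orders are of Wiberg's kind, in the IAO basis and the charges are IAO charges, at B3LYP-D3(BJ)/def2-SVP. The two bonds that form and break show a bond order of 0.33 for C5-O4 at the transition state and a bond order of 0.26 for C8-N9. Within the allyl unit stand a bond order of 1.43 for C3-C8 and a bond order of 1.42 for C5-C3.

B: How far has each bond come?

A: C5-O4 has made 35% of its change in bond order, and C8-N9 has made 70% of its change in bond order. On average the two forming and breaking bonds stand at 52% of their change in bond order. One figure for the pair is a synchronicity of 0.66 at the transition state.

B: Which bond moves ahead on the path, and how does the charge respond?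

A: Along the path C8-N9 changes before C5-O4, and C8-N9 is further along than C5-O4 at the transition state. On the oxygen, the path opens with -0.72 e on O4 at the reactant end of the path and reaches -0.44 e on O4 at the transition state. The nitrogen goes from 0.29 e on N9 at the reactant end of the path to 0.14 e on N9 at the transition state. At the allyl ends, the carbon taking up the oxygen goes from -0.38 e on C5 at the reactant end of the path to -0.26 e on C5 at the transition state. The carbon giving up the nitrogen goes from -0.16 e on C8 at the reactant end of the path to -0.30 e on C8 at the transition state.

B: Is there any intermediate stop along the way?

A: The path runs in one stage.

B: And the position of the saddle point on that path?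

A: The blind forecast that the transition state would be central holds: the saddle point is central.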